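`CC(C)Oc1cc[c:2](-[c:8]2[n:9][o:4][c:3](=O)[o:5]2)cn1>>CC(C)Oc1cc[c:2]([N:9]=[C:8]=[O:5])cn1.O=[C:3]=[O:4]`

`O=[c:3]1[o:4][n:9][c:8](-[c:2]2ccc(-c3ccccc3)nc2)[o:5]1>>O=[C:3]=[O:4].c1ccc(-c2cc[c:2]([N:9]=[C:8]=[O:5])cn2)cc1`

The two reactions shown share their class: either one, taken from left to right as drawn, is a loss of carbon dioxide from a dioxazolone to an isocyanate (the Lossen type).

The isopropoxy member and the phenyl member share their reacting core. On the left-hand side of each stands one molecule, a pyridine ring that carries a five-membered dioxazolone ring; on the right-hand side stand two molecules, a pyridyl isocyanate and carbon dioxide. The labels are the same in both reactions. C2 is the pyridine carbon that bears the dioxazolone on the left-hand side. C8 is the dioxazolone carbon attached to C2, and it is bonded to N9 and O5 in the ring. C3 is the carbonyl carbon between O4 and O5, and N9 is bonded to O4. On the right-hand side, N9 stands on C2, C8 lies between N9 and O5 in the isocyanate, and C3 and O4 belong to the carbon dioxide. The new bond is C2-N9. The bonds C2-C8, N9-O4 and C3-O5 are lost. C8-O5 rises to a double bond, and O4-C3 rises to a double bond.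

The one changed group is the substituent on the pyridine ring: an isopropoxy group, attached through its oxygen, in the isopropoxy member, and a phenyl group, attached through one of its ring carbons, in the phenyl member. On the left-hand side it stands on the pyridine carbon next to the pyridine nitrogen, three ring bonds from C2 in either direction, and it is attached to none of the atoms whose bonds change. On the right-hand side it stands at that same ring position, three ring bonds from C2, which there bears N9.

What is compared throughout is the electronic reaction energy at B3LYP-D3(BJ)/def2-SVP; which member has the lower, that is the more negative, reaction energy is said only for differences above 1.0 kcal/mol; the structures of reactants and products were optimised once, in the gas phase, and both media use them; right-hand side less left-hand side, taken between the separate, relaxed molecules of the two sides: that is either member's reaction energy.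

Taken in the gas phase, the reaction energy is -39.4 kcal/mol in the isopropoxy member's case and -41.3 kcal/mol in the phenyl member's: the phenyl member is lower in reaction energy by 1.9 kcal/mol.

In a conductor-like polarizable continuum model of acetonitrile, -38.5 kcal/mol is computed as the reaction energy of the isopropoxy member, -40.6 kcal/mol as that of the phenyl member, so that the phenyl member lies 2.1 kcal/mol lower.

The difference, the phenyl member's reaction energy less the isopropoxy member's, is what a formal exchange would cost or give: the phenyl member's reaction forwards together with the isopropoxy member's backwards.

From the gas phase to the conductor-like model of acetonitrile, +0.9 kcal/mol is the shift of the isopropoxy member's reaction energy and +0.7 kcal/mol that of the phenyl member's; the difference reads -1.9 kcal/mol in the gas phase and -2.1 kcal/mol in the conductor-like model of acetonitrile and so changes by 0.2 kcal/mol.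

Within the class (269 counted pairs from 190 reactions), the median sizes are 1.1 kcal/mol for the shift of a reaction energy and 0.2 kcal/mol for the change of a difference; in eight pairs out of ten the change stays at 0.5 kcal/mol or less; a lower member can be named in the gas phase in 104 pairs: in the conductor-like model of acetonitrile the same member is lower in 96, the other in none, and the call is too close in 8; this pair was itself counted.

If a further pair from the class is to be judged, no correction is applied: the difference in the gas phase is taken over in the conductor-like model of acetonitrile, and eight times out of ten that misses by 0.5 kcal/mol or less; the lower member stays the lower in 96 of 104 pairs that can be ranked; single reaction energies are shifted at least twice as much, 1.1 kcal/mol against 0.2 kcal/mol in the median; agreement between the two settings is counted; the accuracy of the continuum model is a separate matter.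

In this pair the difference changes by 0.2 kcal/mol, within the rule's 0.5 kcal/mol; in the gas phase as in the conductor-like model of acetonitrile, the lower reaction energy belongs to the phenyl member.

How often such an estimate holds was counted on some computed cases of the class; for further cases it may hold less often.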